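The first thought on seeing the two structures concerns where they can join: `CC(C)[C:2]#[N+:9][O-:3].FC(F)(F)[C:4]#[CH:8]>>CC(C)[c:2]1[n:9][o:3][cH:8][c:4]1C(F)(F)F`. The step drawn here, read from left to right, is a 1,3-dipolar cycloaddition of a nitrile oxide to an alkyne. Partner A is `CC(C)[C:2]#[N+:9][O-:3]`, which bears C2, O3 and N9, and partner B is `[CH:8]#[C:4]C(F)(F)F`, which bears C4 and C8. In partner A, C2 carries the isopropyl group and is triply bonded to N9, which carries O3; N9 bears a formal positive charge and O3 a formal negative charge. In partner B, C4 carries the trifluoromethyl group and is triply bonded to the terminal C8, which carries a hydrogen. As drawn, C2-C4 and O3-C8 form, and a five-membered ring closes through C2, N9, O3, C8 and C4. The drawing also puts the isopropyl group and the trifluoromethyl group on neighbouring ring atoms.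

The forecaster reasoned that the new ring would release a great deal of energy on forming, so the transition state should be reactant-like and both new bonds should still be long. The forecaster concluded that the transition state would be early. The forecaster judged that the trifluoromethyl group would pull electrons strongly and lower the empty orbital of partner B. The forecaster thought that this orbital would be polarised toward C8 and that the filled orbital of partner A would be larger on O3. The pairing of O3 with C8 should therefore be electronically matched. The isopropyl group on C2 and the trifluoromethyl group on C4 would have to approach each other, which should raise the barrier somewhat. That approach should also stretch C2-C4 a little. The forecaster expected C2-C4 to carry most of the orbital overlap and to be the shorter of the two bonds at the transition state, with O3-C8 clearly the longer one. The forecaster argued that the favourable match would partly offset the penalty of the neighbouring groups, and it reasoned that this balance would set the barrier above the weakly bound complex.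

The calculation then takes up the same structures. The path has a single stage. For the contact between the two carbons, the optimised saddle point has a C2-C4 distance of 2.29 Å at the transition state. The forecast of 2.25 Å for C2-C4 turned out 0.04 Å too short, which counts as a hit. The contact at the oxygen end shows an O3-C8 distance of 2.22 Å, and the forecast of 2.40 Å for O3-C8 turned out 0.18 Å too long. The forecast that C2-C4 would be the shorter of the two bonds at the transition state does not hold. The two ring bonds come to a C2-C4 distance of 1.44 Å at the product end of the path and an O3-C8 distance of 1.33 Å.

The next question is how far the bonds have come, and here by bond order is meant the Wiberg bond order in the IAO basis, by charge the IAO charge, at B3LYP-D3(BJ)/def2-SVP. The saddle point carries a bond order of 0.24 for C2-C4 at the transition state and a bond order of 0.24 for O3-C8. The existing bonds of the two partners show a bond order of 1.41 for N9-O3, a bond order of 2.16 for C2-N9 and a bond order of 2.58 for C4-C8. C2-C4 has covered 20% of the way to its product bond order, and O3-C8 has covered 19% of the way to its product bond order. The two forming bonds have made 19% of their change in bond order on average, with a synchronicity of 0.98 at the transition state. The blind forecast that the transition state would be early holds: the saddle point is early.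

For charge, the atoms to follow are the two ends of partner A. C2 shows -0.02 e on C2 at the reactant end of the path and then 0.04 e on C2 at the transition state. O3 shows -0.40 e on O3 at the reactant end of the path and then -0.30 e on O3 at the transition state.

Energies come next. The setting, unless another is named: electronic energy, ωB97M-V/def2-TZVP//B3LYP-D3(BJ)/def2-SVP, the gas phase, with a barrier measured from the complex of the two partners. On the orbital side of the encounter, the gap from the HOMO of partner A to the LUMO of partner B at B3LYP-D3(BJ)/def2-SVP, 6.4 eV, is smaller than the gap from the HOMO of partner B to the LUMO of partner A at B3LYP-D3(BJ)/def2-SVP, 9.5 eV. Bending the two partners into their saddle-point shapes has a price, and the electronic distortion energy of partner B at B3LYP-D3(BJ)/def2-SVP in the gas phase, 7.4 kcal/mol, is smaller than that of partner A, 14.8 kcal/mol. Against that price stands an electronic interaction energy of -17.6 kcal/mol between the two distorted partners at the transition state at B3LYP-D3(BJ)/def2-SVP in the gas phase. The step as a whole comes out with a reaction energy that comes to -84.1 kcal/mol between the minima at the two ends of the path, in electronic energy at ωB97M-V/def2-TZVP//B3LYP-D3(BJ)/def2-SVP in the gas phase. What remains is the height of the climb. The barrier in electronic energy above the complex of the two partners in the gas phase, always with the saddle point and the minima on both sides as optimised at B3LYP-D3(BJ)/def2-SVP, comes to 12.6 kcal/mol at B3LYP-D3(BJ)/def2-SVP, 13.5 kcal/mol at B3LYP/6-31G(d), 12.2 kcal/mol at PBE0-D3(BJ)/def2-SVP, 15.2 kcal/mol at ωB97X-D/def2-SVP and 15.1 kcal/mol at ωB97M-V/def2-TZVP. The blind forecast of 14.0 kcal/mol for the barrier in electronic energy above the complex of the two partners at ωB97M-V/def2-TZVP//B3LYP-D3(BJ)/def2-SVP in the gas phase turned out 1.1 kcal/mol too low, which counts as a hit.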